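`C[N+:7](C)([CH2:6][CH3:4])[CH-:5][c:1]1ccccc1F`

H4-C5 has to be made, and H4-C4 and C6-N7 have to be broken, in the reaction drawn as `C[N+:7](C)([CH2:6][CH3:4])[CH-:5][c:1]1ccccc1F>>[CH2:4]=[CH2:6].C[N:7](C)[CH2:5][c:1]1ccccc1F`. The step drawn here, read from left to right, is an alpha',beta elimination of a free ammonium ylide over five centres, the ylide carbon taking the beta hydrogen, giving an alkene and a tertiary amine.

The reactant `[CH3:4][CH2:6][N+:7](C)(C)[CH-:5][c:1]1ccccc1F` is neutral overall and has two formal charges on neighbouring atoms: N7 carries the plus charge and C5, bonded directly to it, carries the minus charge. N7 has four carbon neighbours: two methyl groups, C6 and C5. C6 is the methylene carbon of an ethyl group whose terminal carbon is C4, and H4 is one of the three hydrogens on C4. C5 carries one hydrogen and is joined to C1 of a benzene ring, with a fluorine on the ring carbon next to C1. The product side consists of two separate molecules. The first, `[CH2:4]=[CH2:6]`, is ethene, built from C4 and C6, each with two hydrogens; C4-C6 rises to a double bond. The second, `C[N:7](C)[CH2:5][c:1]1ccccc1F`, is the tertiary amine, in which N7 is neutral and has three carbon neighbours: two methyl groups and C5. H4 passes from C4 to C5, which carries two hydrogens and no formal charge in the amine.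

One set of geometries, optimised at B3LYP-D3(BJ)/def2-SVP, serves both levels; a reaction energy is the difference between the separate, relaxed molecules of the two sides; the energies are electronic, in the gas phase. From B3LYP-D3(BJ)/def2-SVP to B3LYP-D3(BJ)/def2-TZVP this step's reaction energy goes from -24.8 kcal/mol to -28.9 kcal/mol; the shift is -4.1 kcal/mol. In this class, with 35 steps counted, the median shift is -2.2 kcal/mol and eight of ten fall between -3.3 kcal/mol and -1.0 kcal/mol; this step, one of those counted, lies under that span. With a further step of this class in hand, the estimate of the reaction energy at B3LYP-D3(BJ)/def2-TZVP is the value at B3LYP-D3(BJ)/def2-SVP less 2.2 kcal/mol, usually to within 1.2 kcal/mol (how far that span reaches from its median); that margin is on the change of level alone; 1.2 kcal/mol of margin on a median of 2.2 kcal/mol is more than half: what carries to a further step is the direction of the shift more than its size. For this step the rule yields -24.8 kcal/mol less 2.2 kcal/mol, that is -27.0 kcal/mol, against -28.9 kcal/mol at B3LYP-D3(BJ)/def2-TZVP, 1.9 kcal/mol away, outside the margin; taken over unchanged, the value at B3LYP-D3(BJ)/def2-SVP would lie 4.1 kcal/mol from the one at B3LYP-D3(BJ)/def2-TZVP.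

How often such an estimate holds was counted on some computed cases of the class; for further cases it may hold less often.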